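`CC(=O)[C:3]1=[CH:5][CH:9]=[CH:1][S:4][C:2]1(C)C`

A: Take S4-C2 in `CC(=O)[C:3]1=[CH:5][CH:9]=[CH:1][S:4][C:2]1(C)C>>CC(=O)[C:3](/[CH:5]=[CH:9]\[CH:1]=[S:4])=[C:2](C)C`: that bond breaks, and no new bond forms between atoms that were apart.

B: What else has to change in the drawing?

A: S4-C1 rises to a double bond, C2-C3 rises to a double bond and C5-C9 rises to a double bond. C3-C5 drops to a single bond and C9-C1 drops to a single bond.

B: Walk me round the reactant's ring.

A: It has six atoms: S4, C1, C9, C5, C3 and C2. C2 carries two methyl groups, C3 carries the acetyl group, and C3-C5 and C9-C1 are the drawn double bonds.

B: And the product's chain?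

A: S4 stands at one end, double-bonded to C1, and C2 with its two methyl groups stands at the other, double-bonded to C3, which keeps the acetyl group.

B: The step drawn here, read from left to right, is a six-electron ring opening of a 2H-thiopyran, in which the bond from sulfur to the saturated ring carbon breaks, to an open-chain thiocarbonyl compound with a cis middle double bond. Where were the structures located?

A: The saddle point and the minima on both sides were optimised at B3LYP-D3(BJ)/def2-SVP; every other level here is a single point on those geometries.

B: How high is the barrier, and how much does the number differ from level to level? In which direction does each shift run?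

A: For the energies, the level is B3LYP-D3(BJ)/def2-SVP in the gas phase, the energies are given in electronic energy and a barrier is counted from the reactant at its lowest located minimum, unless something else is named. Take the shifts in turn.

B: M06-2X/6-31G(d)?

A: Going from B3LYP-D3(BJ)/def2-SVP to M06-2X/6-31G(d)//B3LYP-D3(BJ)/def2-SVP, in electronic energy in the gas phase, raises the barrier, counted from the reactant at its lowest located minimum, by 5.4 kcal/mol.

B: The next level, ωB97X-D/def2-SVP?

A: Going from B3LYP-D3(BJ)/def2-SVP to ωB97X-D/def2-SVP//B3LYP-D3(BJ)/def2-SVP, in electronic energy in the gas phase, raises the barrier, counted from the reactant at its lowest located minimum, by 4.9 kcal/mol.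

B: And ωB97X-D/def2-TZVP, with its other basis set?

A: Going from B3LYP-D3(BJ)/def2-SVP to ωB97X-D/def2-TZVP//B3LYP-D3(BJ)/def2-SVP, in electronic energy in the gas phase, raises the barrier, counted from the reactant at its lowest located minimum, by 5.9 kcal/mol.

B: Now the barriers themselves, in the same order.

A: In the calculation, on the geometries optimised at B3LYP-D3(BJ)/def2-SVP, the saddle point's and those of the minima on both sides, the barrier in electronic energy above the reactant at its lowest located minimum in the gas phase comes to 23.4 kcal/mol at B3LYP-D3(BJ)/def2-SVP, 28.8 kcal/mol at M06-2X/6-31G(d), 28.3 kcal/mol at ωB97X-D/def2-SVP and 29.3 kcal/mol at ωB97X-D/def2-TZVP.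

B: And the energy between reactant and product, level by level?

A: The step has a reaction energy that comes to 18.7 kcal/mol between the reactant and the product, each at its lowest located minimum, in electronic energy at B3LYP-D3(BJ)/def2-SVP in the gas phase. Next comes a reaction energy that comes to 19.7 kcal/mol between the reactant and the product, each at its lowest located minimum, in electronic energy at M06-2X/6-31G(d)//B3LYP-D3(BJ)/def2-SVP in the gas phase. Then comes a reaction energy that comes to 20.4 kcal/mol between the reactant and the product, each at its lowest located minimum, in electronic energy at ωB97X-D/def2-SVP//B3LYP-D3(BJ)/def2-SVP in the gas phase. The remaining level gives a reaction energy that comes to 19.9 kcal/mol between the reactant and the product, each at its lowest located minimum, in electronic energy at ωB97X-D/def2-TZVP//B3LYP-D3(BJ)/def2-SVP in the gas phase.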